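Take the bonds that have to be made and broken in `CC(C)Cc1ccc[c:1](-[c:4]2[n:2][o:9][c:8](=O)[o:7]2)c1>>CC(C)Cc1ccc[c:1]([N:2]=[C:4]=[O:7])c1.O=[C:8]=[O:9]`: C1-N2 forms, and C1-C4, N2-O9 and C8-O7 break. As drawn, from left to right, this step is a loss of carbon dioxide from a dioxazolone to an isocyanate (the Lossen type).

What are you looking at on the left? The reactant `CC(C)Cc1ccc[c:1](-[c:4]2[n:2][o:9][c:8](=O)[o:7]2)c1` is a benzene ring with two substituents. One of them is an isobutyl group. The other is a five-membered ring, the dioxazolone, and it holds one nitrogen, two oxygens and two carbons. Walk round that ring with me. C4 is the ring carbon attached to the benzene ring at C1. C4 is bonded to N2 and to O7. N2 is bonded to O9, O9 to C8, and C8 back to O7, so the ring is closed. C8 also bears a carbonyl oxygen outside the ring, and that oxygen stays on C8 from one side of the arrow to the other.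

What sits on the reacting atoms? C1 is a carbon of the benzene ring, and its two ring neighbours each carry a hydrogen. The isobutyl group stands meta to C1. No hydrogen sits on any atom of the dioxazolone, and its one carbon substituent is the benzene ring on C4.

Now, where do the atoms go? On the right you have the isocyanate `CC(C)Cc1ccc[c:1]([N:2]=[C:4]=[O:7])c1` and carbon dioxide, `O=[C:8]=[O:9]`. N2 ends up on the benzene ring: the new bond C1-N2 takes the place of C1-C4, which is lost. C4 stays bonded to N2 and keeps O7, and C4-O7 rises to a double bond. That gives the isocyanate chain of N2, C4 and O7 on C1. C8 departs with O9 and its carbonyl oxygen, and O9-C8 rises to a double bond. Those three atoms are the carbon dioxide. And the isobutyl group? It stays where it is, meta to C1, and none of its bonds change.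

How far have the four forming and breaking bonds come at the saddle point, and where does this step stand among its like?

Energies are electronic, at B3LYP-D3(BJ)/def2-SVP in the gas phase, counted from the minimum at the reactant end of the path; how far a bond has come means the share made of its change in Wiberg bond order between the path's two ends. 42.0 kcal/mol is the barrier, -45.6 kcal/mol the reaction energy. The saddle point in numbers: C1-N2 2.14 Å (bond order 0.18), C1-C4 1.53 Å (bond order 0.84), N2-O9 1.95 Å (bond order 0.34) and C8-O7 2.08 Å (bond order 0.23). The 65 steps of its class, computed alike, have a median of 45% for how far the four forming and breaking bonds have come at the saddle point, and eight of ten lie between 44% and 46%; here it is 45% on the mean: this step lies at that median. Cut in two at their median reaction energy, -46.0 kcal/mol, these steps stand so: the more downhill half has its saddle points at a median of 45%, the other half at 46%: within a point of each other: in this class the two halves do not part; this step is of the less downhill half. Three classes, computed alike and ordered by their median reaction energies, each with that median and, behind it, the median of how far the bonds have come at its saddle points: this step's class, 65 steps: -46.0 kcal/mol, 45%; a transfer of two hydrogens from formic acid to an imine, drawn as one step, 37 steps: -17.3 kcal/mol, 50%; an electrocyclic ring opening of a cyclobutene, 210 steps: -9.5 kcal/mol, 45%. Within one point of the median of this step's class: there lie eight of ten or more of its steps, and so much a next step of the class has to allow for.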